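The bonds to be made and broken can be read off `COC(OC)[C@H:4]1[C:8](=O)[CH:9]=[C:5]1c1ccccc1>>COC(OC)/[CH:4]=[C:5](\c1ccccc1)[CH:9]=[C:8]=O`. One bond breaks, C8-C4, and no new bond forms between atoms that were apart. The four-membered ring of C4, C8, C9 and C5 opens. C5-C4 rises to a double bond, C9-C5 drops to a single bond, and C8-C9 rises to a double bond. C4 carries the dimethoxymethyl group, C5 carries the phenyl ring, and C8 keeps its oxygen.

As drawn, from left to right, this step is an electrocyclic ring opening of a cyclobutenone to a vinylketene.

At which level was this path found? The saddle point and the minima on both sides were optimised at B3LYP-D3(BJ)/def2-SVP in the gas phase, and every other level here is a single point on those geometries.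

How high is the saddle point at the geometry's own level? One convention comes ahead of the answer: barriers are counted from the reactant at its lowest located minimum; unless something else is named they are given in electronic energy, in the gas phase, at B3LYP-D3(BJ)/def2-SVP. Breaking C8-C4 on this path meets a barrier in electronic energy above the reactant at its lowest located minimum at B3LYP-D3(BJ)/def2-SVP in the gas phase that comes to 26.0 kcal/mol.

What do the single points give for this saddle point? The first of them, with the same basis set, brings a barrier in electronic energy above the reactant at its lowest located minimum at B3LYP/def2-SVP//B3LYP-D3(BJ)/def2-SVP in the gas phase that comes to 26.6 kcal/mol. A change of basis set then gives a barrier in electronic energy above the reactant at its lowest located minimum at B3LYP-D3(BJ)/def2-TZVP//B3LYP-D3(BJ)/def2-SVP in the gas phase that comes to 23.4 kcal/mol. The next name on the list of functionals comes with a barrier in electronic energy above the reactant at its lowest located minimum at M06-2X/6-31G(d)//B3LYP-D3(BJ)/def2-SVP in the gas phase that comes to 28.8 kcal/mol. With a second basis set, that name stands at a barrier in electronic energy above the reactant at its lowest located minimum at M06-2X/def2-TZVP//B3LYP-D3(BJ)/def2-SVP in the gas phase that comes to 26.8 kcal/mol. The third functional closes the row with a barrier in electronic energy above the reactant at its lowest located minimum at ωB97X-D/def2-SVP//B3LYP-D3(BJ)/def2-SVP in the gas phase that comes to 30.9 kcal/mol.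

And how do the two sides of the step compare, `COC(OC)[C@H]1C(=O)C=C1c1ccccc1` against `COC(/C=C(/C=C=O)c1ccccc1)OC`? The geometry's own level has a reaction energy in electronic energy between the separate, relaxed molecules of the two sides at B3LYP-D3(BJ)/def2-SVP in the gas phase that comes to 3.7 kcal/mol. The single points, in the same order, begin with a reaction energy in electronic energy between the separate, relaxed molecules of the two sides at B3LYP/def2-SVP//B3LYP-D3(BJ)/def2-SVP in the gas phase that comes to 4.0 kcal/mol. Next stands a reaction energy in electronic energy between the separate, relaxed molecules of the two sides at B3LYP-D3(BJ)/def2-TZVP//B3LYP-D3(BJ)/def2-SVP in the gas phase that comes to -0.3 kcal/mol. Then come a reaction energy in electronic energy between the separate, relaxed molecules of the two sides at M06-2X/6-31G(d)//B3LYP-D3(BJ)/def2-SVP in the gas phase that comes to 5.6 kcal/mol and a reaction energy in electronic energy between the separate, relaxed molecules of the two sides at M06-2X/def2-TZVP//B3LYP-D3(BJ)/def2-SVP in the gas phase that comes to 1.4 kcal/mol. The row ends with a reaction energy in electronic energy between the separate, relaxed molecules of the two sides at ωB97X-D/def2-SVP//B3LYP-D3(BJ)/def2-SVP in the gas phase that comes to 7.6 kcal/mol.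

How far does each single point stand from the geometry's own level in the barrier? Take them once more in the same order. For the first, going from B3LYP-D3(BJ)/def2-SVP to B3LYP/def2-SVP//B3LYP-D3(BJ)/def2-SVP, in electronic energy in the gas phase, moves the barrier, counted from the reactant at its lowest located minimum, by 0.6 kcal/mol, which counts as about the same. For the second, going from B3LYP-D3(BJ)/def2-SVP to B3LYP-D3(BJ)/def2-TZVP//B3LYP-D3(BJ)/def2-SVP, in electronic energy in the gas phase, lowers the barrier, counted from the reactant at its lowest located minimum, by 2.6 kcal/mol. For the third, going from B3LYP-D3(BJ)/def2-SVP to M06-2X/6-31G(d)//B3LYP-D3(BJ)/def2-SVP, in electronic energy in the gas phase, raises the barrier, counted from the reactant at its lowest located minimum, by 2.9 kcal/mol. For the fourth, going from B3LYP-D3(BJ)/def2-SVP to M06-2X/def2-TZVP//B3LYP-D3(BJ)/def2-SVP, in electronic energy in the gas phase, moves the barrier, counted from the reactant at its lowest located minimum, by 0.8 kcal/mol, which counts as about the same. For the fifth, going from B3LYP-D3(BJ)/def2-SVP to ωB97X-D/def2-SVP//B3LYP-D3(BJ)/def2-SVP, in electronic energy in the gas phase, raises the barrier, counted from the reactant at its lowest located minimum, by 4.9 kcal/mol.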